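`CC(C)OC[C:2]#[CH:3].C1CO[BH:9]O1`

This step comes down to three bonds: C2-B9 and C3-H9 have to form, and B9-H9 has to break. Here is the step as drawn: `CC(C)OC[C:2]#[CH:3].C1CO[BH:9]O1>>CC(C)OC[C:2](=[CH2:3])[B:9]1OCCO1`. As drawn, from left to right, this step is a hydroboration of an alkyne by a free monomeric borane, boron and hydrogen adding to one side over four centres.

Read the left-hand partner from its reacting end. C3 is the terminal alkyne carbon and carries one hydrogen. C2, the other alkyne carbon, carries a methylene group, and that methylene is tied through an ether oxygen to an isopropyl group. The right-hand partner is a five-membered ring of one boron, two oxygens and two carbons. Its boron, B9, carries H9.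

The drawing of the product puts boron on C2 and the new hydrogen on C3, so C3 becomes a methylene end. H9 is the atom that changes partners: it leaves B9 and ends on C3. B9 keeps both ring oxygens and takes C2 as a neighbour in place of H9. C2 keeps its methylene group and C3. The C2-C3 link is drawn triple on the left and double on the right. The ether side and the boron ring come through the step as drawn.

Now for the numbers. For what comes next, unless something else is named, an energy here is an electronic energy at B3LYP-D3(BJ)/def2-SVP in the gas phase and a barrier is counted from the complex of the two partners. Throughout, bond orders are Wiberg bond orders in the IAO basis. Along the path the bonds change in one stage.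

The atoms to look at are C2 and B9, then C3 and H9, then B9 and H9 as a pair. 23% of the way along the stretch of the path in which the bonds change, the electronic energy at B3LYP-D3(BJ)/def2-SVP in the gas phase lies 27.3 kcal/mol above the complex of the two partners; C2-B9 measures 2.14 Å (bond order 0.23), C3-H9 measures 2.18 Å (0.01), B9-H9 measures 1.21 Å (0.89).

Where does the transition state lie? 52% of the stretch of the path in which the bonds change lies before the transition state.

How high does it stand? The calculation finds a barrier that comes to 37.0 kcal/mol in electronic energy above the complex of the two partners at B3LYP-D3(BJ)/def2-SVP in the gas phase. Beside it stands a barrier that comes to 38.4 kcal/mol in electronic energy above the complex of the two partners at ωB97M-V/def2-TZVP//B3LYP-D3(BJ)/def2-SVP in the gas phase.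

How far have the bond changes come at that saddle point? Judged by how far the bond changes have come at the transition state, 35% on average (under 40% early, over 60% late), the transition state is early; the per cent of the stretch says where it lies on the way, which is another measure. C2-B9 is further along than C3-H9 at the transition state.

What has become of B9-H9 and C3-H9 past the transition state? 76% of the way along the stretch of the path in which the bonds change, the electronic energy at B3LYP-D3(BJ)/def2-SVP in the gas phase lies 16.1 kcal/mol above the complex of the two partners; C2-B9 measures 1.54 Å (bond order 0.82), C3-H9 measures 1.16 Å (0.74), B9-H9 measures 1.61 Å (0.16).

At 76% of that stretch the path is not yet at its end: the energy there lies 62.4 kcal/mol above the minimum at the product end of the path. For the whole step, the calculation gives a reaction energy of -46.3 kcal/mol in electronic energy between the minima at the two ends of the path at B3LYP-D3(BJ)/def2-SVP in the gas phase.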